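`FC(F)[C:6](=[CH2:4])[CH2:5][O:1][C:8](C(F)(F)F)=[NH:3]`

Let us start with what the drawing gives us, a difluoromethyl group on C6 and a trifluoromethyl group on C8, in `FC(F)[C:6](=[CH2:4])[CH2:5][O:1][C:8](C(F)(F)F)=[NH:3]>>FC(F)[C:6]([CH2:4][NH:3][C:8](C(F)(F)F)=[O:1])=[CH2:5]`. C6 is the central carbon of the alkene, C4 is its methylene end, and C5 is the methylene that holds O1. C8 carries O1 by a single bond and N3 by a double bond. Across the arrow, N3-C4 forms and O1-C5 breaks. C8-O1 rises to a double bond and N3-C8 drops to a single bond; on the other side, C5-C6 rises to a double bond and C6-C4 drops to a single bond. At the transition state the reacting atoms form a ring of six atoms, in a chair.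

The step drawn here, read from left to right, is a [3,3]-sigmatropic rearrangement of an allylic imidate to an amide (the Overman type).

What would one expect from these structures alone? The forecaster took C4 for the nucleophile (probably wrongly, as that role normally falls to the imidate nitrogen) and reasoned that the difluoromethyl group on C6 would draw electron density from the alkene and leave C4 less nucleophilic toward N3. It expected a rise of the barrier over a plain allyl case for that reason. The forecaster judged that the trifluoromethyl group on C8 would make N3 less basic and O1-C5 easier to cleave. It thought these two effects would roughly offset. It concluded that the barrier would sit close to those of other allylic rearrangements. The forecaster reasoned that the substitution of the alkene would stay unchanged and would neither drive nor hinder the step. It expected the swap of imidate for amide to carry the whole reaction energy and to make the step run downhill.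

Let us fix our footing on the board: what follows is electronic energy at ωB97M-V/def2-TZVP on geometries from B3LYP-D3(BJ)/def2-SVP in the gas phase, with each barrier counted from the reactant at its lowest located minimum, wherever nothing else is named. For the climb to the saddle point, the calculation finds a barrier that comes to 36.0 kcal/mol above the reactant at its lowest located minimum, in electronic energy at ωB97M-V/def2-TZVP//B3LYP-D3(BJ)/def2-SVP in the gas phase. On the height of that climb, the blind forecast of 28.0 kcal/mol for the barrier in electronic energy above the reactant at its lowest located minimum at ωB97M-V/def2-TZVP//B3LYP-D3(BJ)/def2-SVP in the gas phase was 8.0 kcal/mol too low.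

From where do we count? The minimum at the reactant end of the path is a starting point of its own, and from it we have a barrier that comes to 36.0 kcal/mol above the minimum at the reactant end of the path, in electronic energy at ωB97M-V/def2-TZVP//B3LYP-D3(BJ)/def2-SVP in the gas phase.

Now we keep the structures and change the method. Level after level on the same structures (the saddle point and the minima on both sides, from B3LYP-D3(BJ)/def2-SVP), the barrier in electronic energy above the reactant at its lowest located minimum in the gas phase reads 31.9 kcal/mol at B3LYP-D3(BJ)/def2-SVP, 35.1 kcal/mol at PBE0-D3(BJ)/def2-SVP, 38.1 kcal/mol at ωB97X-D/def2-SVP and 36.0 kcal/mol at ωB97M-V/def2-TZVP. Taking the geometry's own method as our yardstick, we can write the shifts beside it. With B3LYP-D3(BJ)/def2-SVP as the reference, PBE0-D3(BJ)/def2-SVP//B3LYP-D3(BJ)/def2-SVP gives a barrier, counted from the reactant at its lowest located minimum, that is 3.2 kcal/mol higher, in electronic energy in the gas phase. With B3LYP-D3(BJ)/def2-SVP as the reference, ωB97X-D/def2-SVP//B3LYP-D3(BJ)/def2-SVP gives a barrier, counted from the reactant at its lowest located minimum, that is 6.2 kcal/mol higher, in electronic energy in the gas phase.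

The surroundings come last on our board. At B3LYP-D3(BJ)/def2-SVP, in electronic energy, a conductor-like polarizable continuum model of acetonitrile in place of the gas phase lowers the barrier, counted from the reactant at its lowest located minimum, by 2.0 kcal/mol. At B3LYP-D3(BJ)/def2-SVP, in electronic energy, the SMD (solvation model based on density) continuum model of acetonitrile in place of the gas phase lowers the barrier, counted from the reactant at its lowest located minimum, by 2.7 kcal/mol. For the other medium, at B3LYP-D3(BJ)/def2-SVP, in electronic energy, the SMD (solvation model based on density) continuum model of toluene in place of the gas phase lowers the barrier, counted from the reactant at its lowest located minimum, by 1.6 kcal/mol.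

That leaves the place where the step leads. The path ends with a -16.4 kcal/mol reaction energy between the minima at the two ends of the path, in electronic energy at ωB97M-V/def2-TZVP//B3LYP-D3(BJ)/def2-SVP in the gas phase. The geometry's method has a -18.6 kcal/mol reaction energy between the minima at the two ends of the path, in electronic energy at B3LYP-D3(BJ)/def2-SVP in the gas phase. We also have a -18.2 kcal/mol reaction energy between the reactant and the product, each at its lowest located minimum, in electronic energy at ωB97M-V/def2-TZVP//B3LYP-D3(BJ)/def2-SVP in the gas phase. The blind forecast of -18.0 kcal/mol for the reaction energy in electronic energy between the reactant and the product, each at its lowest located minimum at ωB97M-V/def2-TZVP//B3LYP-D3(BJ)/def2-SVP in the gas phase was 0.2 kcal/mol too high, which counts as a hit.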